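`C[C:1](N/[N:2]=[N:6]/[NH2:3])=[CH2:9]`

At the saddle point the reacting atoms form a ring of six: H3, N3, N6, N2, C1 and C9. The reactant `C[C:1](N/[N:2]=[N:6]/[NH2:3])=[CH2:9]` is an open chain. The carbon C1 carries a methyl group, the methylene end C9 and an amino nitrogen, and that nitrogen leads on to N2, N6 and N3, the terminal nitrogen that bears H3. The product `[H]/[N:3]=[N:6]/[N:2]1N[C:1]1(C)[CH3:9]` holds a ring of three atoms as drawn, made of one carbon and two nitrogens, and the carbon now carries two methyl groups.

Reading the two structures against each other gives the changes. N3-H3 breaks and C9-H3 forms, which turns the methylene end into a methyl group. C1-N2 forms, and this new bond closes the small ring. C1-C9 drops to a single bond, N2-N6 drops to a single bond, and N3-N6 rises to a double bond. Two bonds form and one breaks in the same step.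

Three questions are open. How high is the barrier of this step? What does the dispersion term contribute to it? How does the number differ when other levels are applied as single points to the same set of optimised geometries? For the energies a convention is needed: the level is B3LYP-D3(BJ)/def2-SVP in the gas phase and the energies are given in electronic energy, unless something else is named; a barrier is counted from the minimum at the reactant end of the path.

The dispersion term comes before the change of level: at B3LYP-D3(BJ)/def2-SVP, in electronic energy, the D3(BJ) dispersion term lowers the barrier, counted from the minimum at the reactant end of the path, by 2.0 kcal/mol. For the remaining level, going from B3LYP-D3(BJ)/def2-SVP to M06-2X/def2-TZVP//B3LYP-D3(BJ)/def2-SVP, in electronic energy in the gas phase, moves the barrier, counted from the minimum at the reactant end of the path, by 0.9 kcal/mol, which counts as about the same.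

The barriers themselves can now be set out: on the geometries optimised at B3LYP-D3(BJ)/def2-SVP, the saddle point's and those of the minima on both sides, the barrier in electronic energy above the minimum at the reactant end of the path in the gas phase comes to 67.3 kcal/mol at B3LYP-D3(BJ)/def2-SVP, 69.3 kcal/mol at B3LYP/def2-SVP and 66.4 kcal/mol at M06-2X/def2-TZVP.

The energy of the product relative to the reactant is a separate matter. With the geometry's own level the calculation finds a reaction energy in electronic energy between the minima at the two ends of the path at B3LYP-D3(BJ)/def2-SVP in the gas phase that comes to 29.8 kcal/mol. Leaving the dispersion term out yields a reaction energy in electronic energy between the minima at the two ends of the path at B3LYP/def2-SVP//B3LYP-D3(BJ)/def2-SVP in the gas phase that comes to 31.1 kcal/mol. The third value is a reaction energy in electronic energy between the minima at the two ends of the path at M06-2X/def2-TZVP//B3LYP-D3(BJ)/def2-SVP in the gas phase that comes to 22.4 kcal/mol.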